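`FC(F)(F)OC[C:5]#[CH:6].C[S:7][OH:4]`

Which bonds does this step make and break, and what stands at its reacting atoms? C6 is the terminal carbon of an alkyne and carries one hydrogen; C5, its partner in the triple bond, carries a methylene group, and that methylene is bonded to the oxygen of a trifluoromethoxy group. In the other molecule, the sulfenic acid, S7 carries a methyl group and is bonded to O4, and O4 carries H4. The reaction as drawn is `FC(F)(F)OC[C:5]#[CH:6].C[S:7][OH:4]>>C[S@@:7](/[CH:6]=[CH:5]/COC(F)(F)F)=[O:4]`. The step drawn here, read from left to right, is a syn addition of a sulfenic acid to an alkyne over five centres, giving the vinyl sulfoxide.

On the product side, C6-S7 is a new bond, joining the sulfur to the former terminal carbon, and C5-H4 is a new bond as well. O4-H4 is gone: H4 passes from O4 to C5. C5-C6, a triple bond in the alkyne, is a double bond in the vinyl sulfoxide. Sulfur and oxygen, singly bonded in the acid, are drawn doubly bonded in the product. S7 there bears the methyl group, the oxygen and C6, and is drawn as a stereocentre. C5 bears the former H4 and the methylene group. Across the double bond, S7 and the methylene group are drawn trans, which places S7 and H4 cis.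

All energies are electronic energies in the gas phase; a reaction energy is the difference between the separate, relaxed molecules of the two sides; both levels are run on one set of geometries, from B3LYP-D3(BJ)/def2-SVP. For this step the calculation gives a reaction energy of -24.2 kcal/mol at B3LYP/def2-SVP and of -29.3 kcal/mol at B3LYP-D3(BJ)/def2-SVP: the reaction energy shifts by -5.1 kcal/mol. In this class, with 289 steps counted, the median shift is -7.2 kcal/mol and eight of ten fall between -9.7 kcal/mol and -5.6 kcal/mol; among those counted, this step lies over that span. As to a further step of the class, the reaction energy at B3LYP-D3(BJ)/def2-SVP is estimated as the one at B3LYP/def2-SVP less 7.2 kcal/mol, allowing 2.5 kcal/mol (how far that span reaches from its median); such a margin covers the move from one level to the other and says nothing of the error left at the second. Worked on this step, -24.2 kcal/mol less 7.2 kcal/mol makes -31.4 kcal/mol; the value computed at B3LYP-D3(BJ)/def2-SVP is -29.3 kcal/mol; the difference, 2.1 kcal/mol, is inside the margin; since the margin is the span's longer side, a step beyond the end nearer the median can still lie inside it.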